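`C=N[C:5](=[O:1])[CH:3](O)[CH3:6]`

Which bonds have to be made and broken between the labelled atoms C3, C5, C6 and O1 in `C=N[C:5](=[O:1])[CH:3](O)[CH3:6]>>C=N[C:5]1([CH3:6])[O:1][CH:3]1O`? The class of this step gathers steps that start from one molecule, drawn from two public data sets and recomputed alike, in each of which, as here, a carbon-carbon bond forms, a carbon-oxygen bond forms, a carbon-carbon bond breaks and a carbon-oxygen double bond becomes a single bond. Of a structure only the changing bonds, and which of them have an atom in common, decide on membership; 10 non-hydrogen atoms is the largest member's size.

What is the reactant? It is an open chain with no ring. A methylene end is double-bonded to a nitrogen, and that nitrogen is single-bonded to the carbonyl carbon C5, whose oxygen is O1. C5 is also bonded to C3, a carbon that carries a hydroxyl group, one hydrogen and the methyl carbon C6.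

Which bonds change at the methyl carbon? C3-C6 breaks and C6-C5 forms: C6, with its three hydrogens, leaves C3 and ends on the carbonyl carbon.

And at the oxygen? C3-O1 forms, a new bond from the carbonyl oxygen to the carbon that held the methyl group, and C5-O1 drops to a single bond.

What is new in the product? A ring of three atoms, C3, C5 and O1, closes, and the carbonyl group is gone. C5 now bears the methyl group and the nitrogen beside its two ring bonds; C3 bears the hydroxyl group and one hydrogen beside its own two.

Barriers from the minimum at the reactant end of the path, in electronic energy, in the gas phase, on geometries optimised at B3LYP-D3(BJ)/def2-SVP.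

The barrier of this step: 74.3 kcal/mol at B3LYP/def2-SVP; 74.0 kcal/mol at B3LYP-D3(BJ)/def2-SVP; the move, -0.3 kcal/mol. Over 119 steps of the class, computed alike, that change has a median of -0.1 kcal/mol; its middle eight tenths run from -1.0 kcal/mol to +0.4 kcal/mol: this step lies inside that span. A small median move, -0.1 kcal/mol: the allowance is what to mind; for a next step of this class computed alike, add the class's median to its barrier at B3LYP/def2-SVP and allow 0.9 kcal/mol either way for the barrier at B3LYP-D3(BJ)/def2-SVP: the sum lay that near in eight of ten or more of the steps counted. If nothing is added, this step's barrier at B3LYP/def2-SVP is 0.3 kcal/mol off the one at B3LYP-D3(BJ)/def2-SVP; adding the median gives 74.2 kcal/mol and leaves 0.2 kcal/mol: within the allowance. This step is one of the 119 steps counted.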